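`N/[CH:4]=[CH:9]/[N:3](O)[CH:1]=O`

An amino group sits on C4, one end of the carbon-carbon double bond C9-C4, and the other end, C9, carries N3. That nitrogen bears a hydroxyl group and a formyl group, whose carbon is C1. Each of C1, C4 and C9 holds one hydrogen. The step in question is `N/[CH:4]=[CH:9]/[N:3](O)[CH:1]=O>>N[CH:4]([CH:1]=O)/[CH:9]=[N:3]/O`. By its class are meant the steps of two public data sets, computed anew, that share its pattern of bonds formed, broken and changed in order between the same elements.

Which bonds change between the two drawings? The formyl carbon C1 is bonded to N3 on the left and to C4 on the right. N3-C1 breaks and C1-C4 forms. In the same step, C9-C4 drops to a single bond and N3-C9 rises to a double bond.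

What stays in place? The amino group remains on C4 and the hydroxyl group on N3. The formyl group keeps its carbon-oxygen double bond and its hydrogen, and C4 and C9 each keep their hydrogen. Both sides hold the same atoms, so this is the isomerisation of a single molecule. Neither molecule holds a ring as drawn, and neither carries a formal charge.

What does each reacting atom bear in the product? C4 is now a saturated carbon with four different groups on it: the amino group, the formyl group, C9 and a hydrogen. The drawing gives it no configuration. N3 now has C9 as its one carbon neighbour, and its hydroxyl group beside it.

What shape do the reacting atoms take on the way? At the saddle point, C1, C4, C9 and N3 form a ring of four atoms.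

Barriers from the minimum at the reactant end of the path, in electronic energy, in the gas phase, on geometries optimised at B3LYP-D3(BJ)/def2-SVP. 53.8 kcal/mol at B3LYP/def2-SVP, 53.5 kcal/mol at B3LYP-D3(BJ)/def2-SVP: this step's barrier moves by -0.3 kcal/mol between the two. For that change the class's median is -0.1 kcal/mol over 196 steps computed alike; eight of ten lie between -1.3 kcal/mol and +0.7 kcal/mol; this step lies inside that span. Between B3LYP/def2-SVP and B3LYP-D3(BJ)/def2-SVP the class's median move is small, -0.1 kcal/mol: on a next step of this class computed alike it is the allowance that counts: 1.2 kcal/mol around the barrier at B3LYP/def2-SVP with the median added, as in eight of ten or more of these steps. For this step too the sum came within the allowance: 53.7 kcal/mol, 0.2 kcal/mol from its barrier at B3LYP-D3(BJ)/def2-SVP; with nothing added the two barriers lie 0.3 kcal/mol apart; this step is itself among the 196 steps counted.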